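`C[C:2](=[O:10])[C:6](c1cccnc1)=[C:1]=[O:9].CO[C:8]#[CH:5]>>CO[c:8]1[o:10][c:2](C)[c:6](-c2cccnc2)[c:1](=[O:9])[cH:5]1`

`C[C:2](=[O:10])[C:6](C(F)(F)F)=[C:1]=[O:9].CO[C:8]#[CH:5]>>CO[c:8]1[o:10][c:2](C)[c:6](C(F)(F)F)[c:1](=[O:9])[cH:5]1`

Read from left to right, both reactions drawn here are of one class: each is a [4+2] cycloaddition of an alpha-oxoketene with an alkyne to a 4H-pyran-4-one.

What stays the same in both reactions is the alkyne partner, a terminal alkyne with a methoxy group on C8 and a hydrogen atom on C5. The frame of the other partner is shared as well by the 3-pyridyl member and the trifluoromethyl member. In it, C6 is doubly bonded to the ketene carbon C1, which carries O9, and singly bonded to C2, the carbonyl carbon of an acetyl group whose oxygen is O10. The chain O10, C2, C6, C1 supplies four atoms to the new ring, and C8 and C5 supply two. In both members, O10-C8 and C1-C5 form, and the reaction as drawn breaks no bond outright. O10-C2 and C6-C1 each drops to a single bond, C2-C6 rises to a double bond, and the triple bond C8-C5 becomes a double bond.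

The one group that is changed stands on C6: a pyridine ring bonded through its carbon at the 3-pyridyl position in the 3-pyridyl member, and a carbon bearing three fluorine atoms in the trifluoromethyl member. C6 takes part in neither new bond, and it stands directly next to C1, one end of C1-C5. Each product holds a six-membered ring with one oxygen atom. Around that ring run O10, C8, C5, C1, C6 and C2, with the methoxy group on C8, the carbonyl oxygen O9 on C1, the changed group on C6 and the methyl group on C2.

The zero of both barriers is the separated molecules; a gap is called only where it is larger than 1.0 kcal/mol; one set of geometries, from B3LYP-D3(BJ)/def2-SVP, serves both kinds of energy, and the harmonic frequencies come from there too; the barriers are told at B3LYP-D3(BJ)/def2-SVP, in the gas phase, all of them; for the free energies every molecule counts as an ideal gas at 1 atm and 298.15 K; the free energy, unlike the electronic energy, counts that two separate molecules give up free motion to reach one saddle point.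

The 3-pyridyl member comes to a barrier of 5.6 kcal/mol in electronic energy, the trifluoromethyl member to one of 2.9 kcal/mol, a gap of 2.7 kcal/mol with the trifluoromethyl member as the lower.

In free energy, the 3-pyridyl member has a barrier of 18.6 kcal/mol and the trifluoromethyl member one of 15.9 kcal/mol, a gap of 2.7 kcal/mol with the trifluoromethyl member as the lower.

With the change of the kind of energy the 3-pyridyl member's barrier moves by +13.0 kcal/mol and the trifluoromethyl member's by +13.0 kcal/mol; the gap, the trifluoromethyl member's barrier less the 3-pyridyl member's, stays at -2.7 kcal/mol: no move, to the tenth.

Among 299 counted pairs that 216 reactions of the class form, 12.7 kcal/mol is the median size of a barrier's move and 0.5 kcal/mol that of a gap's; eight of ten gaps move by 0.8 kcal/mol or less; of the 196 pairs whose gap is called in electronic energy, the order is kept in free energy by 170, turned round by none and too close to call for 26; the count holds this pair too.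

As for a further pair of this class, take the gap in electronic energy as the estimate of the gap in free energy, usually to within 0.8 kcal/mol; a barrier by itself moves by 12.7 kcal/mol in the median, at least twice as far as a gap (0.5 kcal/mol); these numbers leave aside how near the harmonic treatment comes to the truth.

This pair's own move of the gap, 0.0 kcal/mol, lies within the 0.8 kcal/mol of eight in ten; the trifluoromethyl member has the lower barrier in electronic energy and in free energy alike: the order holds.

How often such an estimate holds was counted on some computed cases of the class; for further cases it may hold less often.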